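Which groups sit on the reacting atoms of `O=[N+]([O-])c1cccc(/[CH:7]=[CH:9]/[O:8][CH2:2][CH:4]=[CH2:6])c1>>O=[N+]([O-])c1cccc([C@H:7]([CH2:6][CH:4]=[CH2:2])[CH:9]=[O:8])c1`? C7 carries a benzene ring, and a nitro group stands meta to C7 on that ring. C7 is double bonded to C9, and C9 carries O8. O8 is joined to the methylene carbon C2 of an allyl group, whose far end is the methylene carbon C6.

What has to change? C7-C6 forms and O8-C2 breaks. In the same step C9-O8 rises to a double bond, C2-C4 rises to a double bond, C7-C9 drops to a single bond and C4-C6 drops to a single bond. The step drawn here, read from left to right, is a Claisen-type [3,3]-sigmatropic rearrangement of an allyl vinyl or allyl aryl ether, sulfide or amine. At the transition state the reacting atoms form a ring of six atoms, in a boat shape.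

What might such a step cost? The forecaster reasoned that the boat would lie above a chair form of the same ring. The forecaster thought that the conjugation between the aryl ring and the C7-C9 double bond would be lost at the saddle point, and it expected that loss to push the barrier up.

What might the step release? The forecaster argued that the step would trade a carbon-carbon pi bond for a stronger carbon-oxygen pi bond. It expected the new carbon-carbon sigma bond to be stronger than the broken carbon-oxygen one. It reasoned that the lost conjugation would take back a part of that gain.

What follows is electronic energy at ωB97M-V/def2-TZVP on geometries from B3LYP-D3(BJ)/def2-SVP in the gas phase, with each barrier counted from the reactant at its lowest located minimum, wherever nothing else is named.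

How high is the saddle point? The calculation gives a barrier of 36.0 kcal/mol in electronic energy above the reactant at its lowest located minimum at ωB97M-V/def2-TZVP//B3LYP-D3(BJ)/def2-SVP in the gas phase. The blind forecast of 33.0 kcal/mol for the barrier in electronic energy above the reactant at its lowest located minimum at ωB97M-V/def2-TZVP//B3LYP-D3(BJ)/def2-SVP in the gas phase turned out 3.0 kcal/mol too low.

Does the kind of energy move that figure? Zero-point energy is the vibrational energy that a molecule keeps even in its lowest state. Taking that energy in, the saddle point comes out with a barrier of 34.1 kcal/mol in electronic energy with zero-point energy above the reactant at its lowest located minimum at ωB97M-V/def2-TZVP//B3LYP-D3(BJ)/def2-SVP in the gas phase. Enthalpy comes next, with a barrier of 33.8 kcal/mol in enthalpy above the reactant at its lowest located minimum at ωB97M-V/def2-TZVP//B3LYP-D3(BJ)/def2-SVP in the gas phase. Free energy stands at a barrier of 35.3 kcal/mol in free energy (harmonic, 1 atm) above the reactant at its lowest located minimum at ωB97M-V/def2-TZVP//B3LYP-D3(BJ)/def2-SVP in the gas phase. Another treatment of the low modes brings a barrier of 34.9 kcal/mol in free energy (low modes after Grimme, 1 atm) above the reactant at its lowest located minimum at ωB97M-V/def2-TZVP//B3LYP-D3(BJ)/def2-SVP in the gas phase.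

What does the level of theory do? Level after level on the same structures (the saddle point and the minima on both sides, from B3LYP-D3(BJ)/def2-SVP), the barrier in electronic energy above the reactant at its lowest located minimum in the gas phase reads 29.9 kcal/mol at B3LYP-D3(BJ)/def2-SVP, 31.3 kcal/mol at B3LYP/6-31G(d), 31.8 kcal/mol at PBE0-D3(BJ)/def2-TZVP, 37.4 kcal/mol at ωB97X-D/def2-SVP and 36.0 kcal/mol at ωB97M-V/def2-TZVP.

One solvent remains. For acetonitrile, at B3LYP-D3(BJ)/def2-SVP, in electronic energy, a conductor-like polarizable continuum model of acetonitrile in place of the gas phase lowers the barrier, counted from the reactant at its lowest located minimum, by 1.3 kcal/mol.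

Where does the step lead? The path ends with a -14.5 kcal/mol reaction energy in electronic energy between the minima at the two ends of the path at ωB97M-V/def2-TZVP//B3LYP-D3(BJ)/def2-SVP in the gas phase. As to the energy of the whole step, the blind forecast of -17.0 kcal/mol for the reaction energy in electronic energy between the reactant and the product, each at its lowest located minimum at ωB97M-V/def2-TZVP//B3LYP-D3(BJ)/def2-SVP in the gas phase turned out 1.3 kcal/mol too low, which counts as a hit.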